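The question: for the step `c1(C(=O)NCCCCCCN)c(c2ccccc2o[c:1]1[O-:2])=O.C=C[CH2:3][Br:7]>>C(CCNC(=O)c1c(=O)c2c(cccc2)o[c:1]1[O:2][CH2:3]C=C)CCCN.[Br-:7]`, which bonds change, what does the transition state look like, and how high does the barrier lie?

O2 bears the formal negative charge of the substrate and sits on C1. C1 is a ring carbon, bonded to the ring oxygen and to the ring carbon that carries the amide group. The amide nitrogen bears a chain of six methylene groups that ends in a primary amine. The ring that holds C1 has six atoms and is fused to a benzene ring; it also carries a ketone group. On the other partner, C3 is a methylene carbon that carries Br7 and a vinyl group.

In kind, the step is an SN2 attack on an alkyl halide by an aryloxide.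

As drawn, O2-C3 forms and C3-Br7 breaks, and bromide appears as `[Br-:7]`. How long are these two bonds at the transition state? The optimised structure shows an O2-C3 distance of 1.84 Å at the saddle point, against O2-C3 at 1.46 Å in the path's last minimum. For the bond that breaks, the calculation returns C3-Br7 of length 1.98 Å at the path's reactant end and C3-Br7 at 2.75 Å in the transition structure.

What are the bond orders there? On this point, Wiberg bond orders and charges are from GFN2-xTB. The transition state carries a bond order of 0.42 for O2-C3 in the transition state and a bond order of 0.30 for C3-Br7. C1-O2 is drawn single on both sides, so what is its computed value? The same structure has a bond order of 1.36 for C1-O2.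

Which partner gives electrons? The substrate has given up charge at the saddle point, and the allyl bromide has taken up charge at the transition state.

How high does the barrier lie? A neural network potential named OrbMol v2 yielded the coordinates and energies. On the energy, energies are gas-phase electronic energy, counted from the complex of the two partners, if nothing else is said. The step has a barrier of 23.9 kcal/mol. The path started from a single starting conformer. The potential imitates ωB97M-V in def2-TZVPD.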